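Take `[H]/[N:4]=[C:2](C)/[C:8](N)=[CH:1]\C.[CH4:9]>>C/[C:2]([NH2:4])=[C:8](\N)[CH:1](C)[CH3:9]` and begin with the bonds that have to be made and broken: C1-C9 and N4-H9 form, and C9-H9 breaks. What changes in this step is this: a carbon-carbon bond forms, a hydrogen-nitrogen bond forms, a carbon-hydrogen bond breaks, a carbon-carbon single bond becomes a double bond, a carbon-carbon double bond becomes a single bond and a carbon-nitrogen double bond becomes a single bond; the class of this step holds steps that start from two molecules, taken from a public data set and computed anew, that share one pattern of such changes with it. Membership goes by the changing bonds and by which of them share an atom, not by what else the molecules bear; the largest member has 9 non-hydrogen atoms. What are you starting from? One molecule is an open chain of four reacting atoms, N4, C2, C8 and C1, drawn with double bonds at C2-N4 and C1-C8 and a single bond at C8-C2. The other molecule is methane: C9 is its carbon, and H9 is one of its four hydrogens. What sits on the reacting atoms of the chain? N4 bears one hydrogen, C2 a methyl group, C8 an amino group, and C1 one hydrogen and a methyl group. Where do the two parts of methane go? They go to the two ends of the chain, H9 to N4 and C9 to C1. Along the chain, C2-N4 drops to a single bond, C8-C2 rises to a double bond, and C1-C8 drops to a single bond. At the saddle point the reacting atoms form a ring of six atoms: C1, C8, C2, N4, H9 and C9. And what do you get? You get a single molecule in which N4 is an amino nitrogen bearing the former H9, and C1 bears two methyl groups, C9 among them, and one hydrogen. Geometries from B3LYP-D3(BJ)/def2-SVP; on them electronic energies in the gas phase, barriers from the separated molecules. At B3LYP/def2-SVP this step's barrier is 56.7 kcal/mol, at B3LYP-D3(BJ)/def2-SVP 51.7 kcal/mol: a move by -5.0 kcal/mol. Of its class 51 steps are computed alike: for them that move has a median of -6.1 kcal/mol, and eight of ten lie between -7.5 kcal/mol and -5.0 kcal/mol: this step lies at the upper edge of that span. For a next step computed alike expect the barrier at B3LYP-D3(BJ)/def2-SVP within 1.4 kcal/mol of its barrier at B3LYP/def2-SVP plus the class's median: the sum lay that near in eight of ten or more of the steps counted. Left as it stands, this step's 56.7 kcal/mol at B3LYP/def2-SVP lies 5.0 kcal/mol from its barrier at B3LYP-D3(BJ)/def2-SVP; once the median is added the distance is 1.1 kcal/mol (the sum: 50.6 kcal/mol): within the allowance. The 51 steps counted include this step.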